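Two bonds have to be made in `Clc1ccc(/[CH:2]=[S+:8]/[O-:5])cc1.OC[C:1]#[CH:6]>>OC[C:1]1=[CH:6][C@H:2](c2ccc(Cl)cc2)[S:8][O:5]1`: C2-C6 and O5-C1. Neither reactant has to lose a bond outright, but the rest of the drawing still has to be checked. C2-S8, a double bond in the sulfine, drops to a single bond, and C6-C1, triple in the alkyne, is double in the product. What about the charges? In the reactant, O5 carries the negative charge and S8 the positive one; in the product neither atom carries a charge. Read round the product, the ring runs C1, C6, C2, S8, O5 and back to C1: five atoms. The chlorophenyl group stands on C2, the hydroxymethyl group stands on C1, and C6 keeps its hydrogen.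

The step drawn here, read from left to right, is a 1,3-dipolar cycloaddition of a sulfine (a thiocarbonyl oxide) to an alkyne.

Now the questions. How high is the barrier of this step? Is that height fixed by the saddle point alone, or also by the way it is counted? If the geometries stay as they are and only the level changes, how far does the number move? And where does the step end?

A number means nothing until its terms are named. Barriers are counted from the separated molecules; unless something else is named they are given in electronic energy, in the gas phase, at ωB97M-V/def2-TZVP//B3LYP-D3(BJ)/def2-SVP. The calculation finds a 13.4 kcal/mol barrier in electronic energy above the separated molecules at ωB97M-V/def2-TZVP//B3LYP-D3(BJ)/def2-SVP in the gas phase.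

One level is one witness, so the same structures have to be put to the other levels at hand. Keeping the structures of the saddle point and of the minima on both sides as B3LYP-D3(BJ)/def2-SVP gave them, the barrier in electronic energy above the separated molecules in the gas phase is 2.4 kcal/mol at B3LYP-D3(BJ)/def2-SVP, 2.3 kcal/mol at B3LYP-D3(BJ)/6-31G(d), 5.6 kcal/mol at M06-2X/6-31G(d) and 13.4 kcal/mol at ωB97M-V/def2-TZVP. What has to be known next is the shift of each against the level that produced the geometries. In electronic energy in the gas phase, the change from B3LYP-D3(BJ)/def2-SVP to B3LYP-D3(BJ)/6-31G(d)//B3LYP-D3(BJ)/def2-SVP moves the barrier, counted from the separated molecules, by 0.1 kcal/mol, which counts as about the same. In the second comparison, in electronic energy in the gas phase, the change from B3LYP-D3(BJ)/def2-SVP to M06-2X/6-31G(d)//B3LYP-D3(BJ)/def2-SVP raises the barrier, counted from the separated molecules, by 3.1 kcal/mol.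

That leaves the last question, the end of the path. The step shows a -46.6 kcal/mol reaction energy in electronic energy between the minima at the two ends of the path at ωB97M-V/def2-TZVP//B3LYP-D3(BJ)/def2-SVP in the gas phase. The path shows a -51.6 kcal/mol reaction energy in electronic energy between the minima at the two ends of the path at B3LYP-D3(BJ)/def2-SVP in the gas phase.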